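The trifluoromethyl member: `[CH2:8]=[S+:6][O-:9].C/[CH:2]=[CH:5]\C(F)(F)F>>C[C@H:2]1[O:9][S:6][CH2:8][C@H:5]1C(F)(F)F`

The 3,5-difluorophenyl member: `[CH2:8]=[S+:6][O-:9].C/[CH:2]=[CH:5]\c1cc(F)cc(F)c1>>C[C@@H:2]1[O:9][S:6][CH2:8][C@@H:5]1c1cc(F)cc(F)c1`

As drawn, from left to right, either reaction is a 1,3-dipolar cycloaddition of a sulfine (a thiocarbonyl oxide) to an alkene.

One change separates the two structures: the group on C5, a trifluoromethyl group in the trifluoromethyl member and a 3,5-difluorophenyl group in the 3,5-difluorophenyl member. Everything else is shared. The sulfine has its methylene carbon C8 double-bonded to S6, which carries the positive formal charge, and O9 singly bonded to S6, with the negative formal charge. The alkene has its double bond between C2 and C5, with a methyl group on C2 cis to the group on C5. In both members two bonds form: C8-C5 and O9-C2. C8-S6 drops to a single bond, and C5-C2 drops to a single bond. No bond breaks as drawn.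

The changed group sits directly on C5, a reacting atom that takes the new bond to C8. In the trifluoromethyl member, C5 carries a carbon with three fluorines. In the 3,5-difluorophenyl member, C5 carries a benzene ring through one ring carbon, with fluorines on the two positions meta to that link. Each product is a saturated five-membered ring running C2, O9, S6, C8, C5 and back to C2, with the methyl group on C2, the changed group on C5, and stereocentres at both.

The two barriers have the same kind of zero: the separated molecules; each structure is optimised at B3LYP-D3(BJ)/def2-SVP, and the harmonic frequencies are computed on it at the same level; the barriers are given at B3LYP-D3(BJ)/def2-SVP, in the gas phase, all of them; gaps of 1.0 kcal/mol or less are left uncalled; the free energies are for 298.15 K, each molecule taken as an ideal gas at 1 atm; at the saddle point the two molecules move as one: of two molecules' translation and rotation only one molecule's is left, and the free energy counts that loss where the electronic energy does not.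

In electronic energy one finds a barrier of 6.5 kcal/mol for the trifluoromethyl member and of 8.4 kcal/mol for the 3,5-difluorophenyl member: the trifluoromethyl member has the lower barrier, by 1.9 kcal/mol.

The trifluoromethyl member comes to a barrier of 21.4 kcal/mol in free energy, the 3,5-difluorophenyl member to one of 22.7 kcal/mol: the two lie 1.3 kcal/mol apart, and the trifluoromethyl member has the lower barrier.

The barriers move by +14.9 kcal/mol for the trifluoromethyl member and by +14.3 kcal/mol for the 3,5-difluorophenyl member between electronic energy and free energy; taken as the 3,5-difluorophenyl member's barrier less the trifluoromethyl member's, the gap is +1.9 kcal/mol in electronic energy and +1.3 kcal/mol in free energy, a move of 0.6 kcal/mol.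

Over 436 counted pairs, made of 356 reactions of this class, a gap moves by 0.4 kcal/mol in the median where a barrier moves by 14.8 kcal/mol (sizes alone), and by 0.8 kcal/mol or less in eight pairs of ten; counted over the 297 pairs whose gap is called in electronic energy: the same order in free energy in 245, the other order in none, too close to call in 52; this pair is among those counted.

Where a further pair of the class comes in, the gap in free energy is usually found within 0.8 kcal/mol of the gap in electronic energy; against a gap's 0.4 kcal/mol, a barrier's own median move is 14.8 kcal/mol: twice as much or more; how true the harmonic treatment is lies outside these numbers.

The gap of this pair moves by 0.6 kcal/mol, which lies within the 0.8 kcal/mol that covers eight cases of ten; and the order stands: the lower barrier is the trifluoromethyl member's in electronic energy and in free energy.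

How often such an estimate holds was counted on some computed cases of the class; for further cases it may hold less often.

The def2-SVP basis is too small for the bonds of oxidised sulfur. B3LYP-D3(BJ)/def2-SVP puts the electronic barriers too low: on the same geometries ωB97M-V/def2-TZVP gives 17.8 kcal/mol for the trifluoromethyl member and 19.3 kcal/mol for the 3,5-difluorophenyl member.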